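`O=c1o[cH:6][cH:5][cH:7][cH:8]1.c1coc([CH:1]=[CH2:3])n1>>O=C1O[C@H:6]2[CH:5]=[CH:7][C@@H:8]1[C@H:1](c1ncco1)[CH2:3]2`

`O=c1o[cH:6][cH:5][cH:7][cH:8]1.C1CC1[CH:1]=[CH2:3]>>O=C1O[C@@H:6]2[CH:5]=[CH:7][C@H:8]1[C@@H:1](C1CC1)[CH2:3]2`

As drawn, from left to right, either reaction is a Diels-Alder reaction of a 2-pyrone with an alkene.

The one change between the two structures lies on C1 of the alkene: the oxazol-2-yl member has an oxazol-2-yl group there, the cyclopropyl member a cyclopropyl group. All other atoms are drawn alike in both reactions. The pyrone is a six-membered ring of five carbons and one oxygen. Its carbonyl carbon stands between the ring oxygen and C8, and the chain C6, C5, C7, C8 runs from the ring oxygen round to that carbonyl carbon. These four carbons form the diene, with C6 and C8 as its ends. In the alkene, C1 and C3 are joined by a double bond, and C3 is a methylene end. The oxazol-2-yl group is a five-membered ring holding oxygen and nitrogen, attached through the carbon between them; the cyclopropyl group is a three-membered carbon ring. Two bonds form, C8-C1 and C6-C3, and none breaks. C1-C3, C8-C7 and C5-C6 each drop to a single bond, and C7-C5 rises to a double bond. The changed group therefore sits directly on C1, an atom at which a new bond forms. Each product is a bicyclic lactone: a six-membered carbon ring of C6, C5, C7, C8, C1 and C3, spanned between C6 and C8 by the ester bridge, with the group on C1.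

Both members' barriers are counted from the separated molecules; the kind of energy and the medium stay the same throughout: electronic energy, in the gas phase; which barrier is the lower is said only for gaps over 1.0 kcal/mol; each structure is the one optimised at B3LYP-D3(BJ)/def2-SVP, whatever the level of its energy.

The barriers at B3LYP/def2-SVP are 22.7 kcal/mol for the oxazol-2-yl member and 26.3 kcal/mol for the cyclopropyl member; between the two lies a gap of 3.6 kcal/mol, the oxazol-2-yl member being the lower.

At B3LYP-D3(BJ)/def2-SVP the calculation gives 12.6 kcal/mol for the oxazol-2-yl member and 16.4 kcal/mol for the cyclopropyl member; the oxazol-2-yl member's is the lower by 3.8 kcal/mol.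

The oxazol-2-yl member's barrier moves by -10.1 kcal/mol from B3LYP/def2-SVP to B3LYP-D3(BJ)/def2-SVP, the cyclopropyl member's by -9.9 kcal/mol; the cyclopropyl member's barrier less the oxazol-2-yl member's makes a gap of +3.6 kcal/mol before the change and of +3.8 kcal/mol after, a move of 0.2 kcal/mol.

Across 178 counted pairs of 125 reactions in this class, the median size of a barrier's move is 11.0 kcal/mol, that of a gap's move 0.8 kcal/mol; 1.4 kcal/mol or less is the move of eight gaps in ten; the order that is called at B3LYP/def2-SVP, in 122 pairs, stands at B3LYP-D3(BJ)/def2-SVP in 107, is turned round in 1 and is too close to call in 14; this pair is one of those counted.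

As for a further pair of this class, carry the gap over from B3LYP/def2-SVP to B3LYP-D3(BJ)/def2-SVP unchanged and allow 1.4 kcal/mol, which covers eight cases of ten; a barrier by itself moves by 11.0 kcal/mol in the median, at least twice as far as a gap (0.8 kcal/mol); how true either level is lies outside these numbers.

With 0.2 kcal/mol, the move of this pair's gap lies within the allowance of 1.4 kcal/mol; and the order stands: the lower barrier is the oxazol-2-yl member's at B3LYP/def2-SVP and at B3LYP-D3(BJ)/def2-SVP.

How often such an estimate holds was counted on some computed cases of the class; for further cases it may hold less often.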